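For the step `C/[N+:9]([O-:8])=[CH:1]/c1ccc(Cl)cc1.c1coc([C:5]#[CH:6])n1>>C[N:9]1[O:8][C:5](c2ncco2)=[CH:6][C@H:1]1c1ccc(Cl)cc1`, how high is the barrier at each of several levels of theory, and how far does each level stand from the level at which the geometries were optimised?

On the left, C1 carries one hydrogen and a para-chlorophenyl ring and is double-bonded to N9, which bears the formal positive charge, a methyl group and O8 with its formal negative charge. In the other molecule, C5 and C6 are joined by a triple bond: C6 carries one hydrogen, and C5 carries an oxazole ring, attached through the ring carbon between that ring's oxygen and nitrogen. Two bonds form, C1-C6 and O8-C5. C1-N9 drops to a single bond, and C6-C5 becomes a double bond. In the product, N9, O8, C5, C6 and C1 make up a ring of five atoms, with the methyl group on N9, the oxazole ring on C5 and the para-chlorophenyl ring on C1.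

As drawn, from left to right, this step is a 1,3-dipolar cycloaddition of a nitrone to an alkyne.

The saddle point and the minima on both sides were optimised at B3LYP-D3(BJ)/def2-SVP, and every other level is a single point on those geometries. At the saddle point, the reacting atoms C1, C6, C5, O8 and N9 form a ring of five atoms. Three questions are open. How high is the barrier at each level? What reaction energy does each level give? What is the shift of each barrier against the level of the geometries?

Unless something else is named, an energy here is an electronic energy at B3LYP-D3(BJ)/def2-SVP in the gas phase and a barrier is counted from the separated molecules. The starting level gives a barrier of 9.7 kcal/mol in electronic energy above the separated molecules at B3LYP-D3(BJ)/def2-SVP in the gas phase. Keeping the same functional and changing the basis set, the calculation arrives at a barrier of 14.5 kcal/mol in electronic energy above the separated molecules at B3LYP-D3(BJ)/def2-TZVP//B3LYP-D3(BJ)/def2-SVP in the gas phase. A change of both functional and basis set brings a barrier of 11.6 kcal/mol in electronic energy above the separated molecules at M06-2X/6-31G(d)//B3LYP-D3(BJ)/def2-SVP in the gas phase. The last level, with a further functional, has a barrier of 13.9 kcal/mol in electronic energy above the separated molecules at ωB97M-V/def2-TZVP//B3LYP-D3(BJ)/def2-SVP in the gas phase.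

Now the reaction energies, in the same order of levels. Forming the ring from the two molecules comes with a reaction energy of -45.1 kcal/mol in electronic energy between the separate, relaxed molecules of the two sides at B3LYP-D3(BJ)/def2-SVP in the gas phase. The next entry is a reaction energy of -38.1 kcal/mol in electronic energy between the separate, relaxed molecules of the two sides at B3LYP-D3(BJ)/def2-TZVP//B3LYP-D3(BJ)/def2-SVP in the gas phase. After it stands a reaction energy of -52.2 kcal/mol in electronic energy between the separate, relaxed molecules of the two sides at M06-2X/6-31G(d)//B3LYP-D3(BJ)/def2-SVP in the gas phase. The series closes with a reaction energy of -48.3 kcal/mol in electronic energy between the separate, relaxed molecules of the two sides at ωB97M-V/def2-TZVP//B3LYP-D3(BJ)/def2-SVP in the gas phase.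

What remains is the shift of each barrier against the level of the geometries. For the basis set change, going from B3LYP-D3(BJ)/def2-SVP to B3LYP-D3(BJ)/def2-TZVP//B3LYP-D3(BJ)/def2-SVP, in electronic energy in the gas phase, raises the barrier, counted from the separated molecules, by 4.8 kcal/mol. For the second single-point level, going from B3LYP-D3(BJ)/def2-SVP to M06-2X/6-31G(d)//B3LYP-D3(BJ)/def2-SVP, in electronic energy in the gas phase, raises the barrier, counted from the separated molecules, by 1.9 kcal/mol. For the third, going from B3LYP-D3(BJ)/def2-SVP to ωB97M-V/def2-TZVP//B3LYP-D3(BJ)/def2-SVP, in electronic energy in the gas phase, raises the barrier, counted from the separated molecules, by 4.2 kcal/mol.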